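As drawn, the reactant `C[Si](C)(C)C/[CH:7]=[CH:2]/[O:3][CH2:8][CH:6]=[CH2:9]` is an ether in which O3 joins two unsaturated fragments. On one side O3 is bonded to C2, which is doubly bonded to C7; C7 in turn carries a methylene group that bears the trimethylsilyl group. On the other side O3 is bonded to the methylene carbon C8, followed by C6 and the terminal methylene carbon C9. In the product `C[Si](C)(C)C[C@@H:7]([CH2:9][CH:6]=[CH2:8])[CH:2]=[O:3]` C7 has become a stereocentre that holds the silyl-bearing methylene group, the aldehyde carbon C2 and the new link to C9. Reading the two structures against each other, C7-C9 forms and O3-C8 breaks. C2-O3 rises to a double bond, as does C8-C6, while C7-C2 drops to a single bond and C6-C9 drops to a single bond. The six reacting atoms form a ring of six atoms at the transition state, and the path discussed is the one with the boat shape.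

From the structures alone, the forecaster reasoned that the reorganisation would pass through a single transition state with no intermediate on the way. It reasoned that the oxygen lone pairs should stabilise the fragment being released, so the carbon-oxygen bond was expected to loosen before the carbon-carbon bond closes. The forecaster judged that the transition state should lie near the middle of the bond changes. For the height, the forecaster thought that the boat shape would place the substituent on C7 close to the allyl fragment, and it expected the barrier to lie above that of a chair path of an unsubstituted ether.

Two conventions are needed before the path is followed. For the energies, the level is B3LYP-D3(BJ)/def2-SVP in the gas phase and the energies are given in electronic energy, unless something else is named; a barrier is counted from the minimum at the reactant end of the path. For the bonds, the bond orders are of Wiberg's kind, in the IAO basis.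

The point of greatest interest is the top of the profile, where the carbon-carbon contact and the carbon-oxygen bond can be set side by side: at 37% of the stretch of the path in which the bonds change the electronic energy at B3LYP-D3(BJ)/def2-SVP in the gas phase is 29.3 kcal/mol above the minimum at the reactant end of the path, with C7-C9 at 2.46 Å (bond order 0.26), O3-C8 at 1.99 Å (0.38). The height of this point is a barrier in electronic energy above the minimum at the reactant end of the path at B3LYP-D3(BJ)/def2-SVP in the gas phase that comes to 29.3 kcal/mol. A single-point evaluation on the same geometry yields a barrier in electronic energy above the minimum at the reactant end of the path at ωB97M-V/def2-TZVP//B3LYP-D3(BJ)/def2-SVP in the gas phase that comes to 35.9 kcal/mol. With regard to the height, the blind forecast of 33.0 kcal/mol for the barrier in electronic energy above the minimum at the reactant end of the path at B3LYP-D3(BJ)/def2-SVP in the gas phase lies 3.7 kcal/mol over the calculated value.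

What the location of the top says about the character of the saddle point is a separate matter. The blind forecast that the transition state would be central holds: judged by how far the bond changes have come, the transition state is central.

The next thing to look at is the relative timing of the two bonds. For O3-C8 and C7-C9 the calculation is explicit: the forecast that O3-C8 would change before C7-C9 along the path holds: along the path O3-C8 changes before C7-C9.

It remains to look at the product end, where the carbon-carbon link and the separation of O3 from C8 can be inspected once more: at 98% of the stretch of the path in which the bonds change the electronic energy at B3LYP-D3(BJ)/def2-SVP in the gas phase is 2.0 kcal/mol above the minimum at the reactant end of the path, with C7-C9 at 1.69 Å (bond order 0.89), O3-C8 at 2.56 Å (0.02). As to the form of the profile between the two ends, the blind forecast that the path would run in one stage holds: the path runs in one stage.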